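`O=[N+]([O-])c1cccc([C:4]#[C:8][CH2:6][S:3][CH:9]=[CH2:5])c1`

C4 carries a benzene ring that bears a nitro group. C4 is triply bonded to C8, and C8 carries the methylene carbon C6. C6 is bonded to the sulfur atom S3, and S3 to C9, the inner carbon of a vinyl group whose end is the methylene carbon C5. The step as drawn is `O=[N+]([O-])c1cccc([C:4]#[C:8][CH2:6][S:3][CH:9]=[CH2:5])c1>>O=[N+]([O-])c1cccc([C:4]([CH2:5][CH:9]=[S:3])=[C:8]=[CH2:6])c1`.

Which bonds change? Comparing the two sides, C5-C4 forms and S3-C6 breaks. C9-S3 rises to a double bond, and C6-C8 rises to a double bond. C5-C9 drops to a single bond, and C8-C4 drops to a double bond. At the transition state the reacting atoms form a ring of six atoms. The step drawn here, read from left to right, is a propargyl Claisen-type [3,3]-sigmatropic rearrangement to an allene.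

That leaves three questions. How high is the barrier of this step? Does the figure stay put when the level of theory or the medium is changed? And where does the step end in energy?

Take the height. Here the level is ωB97M-V/def2-TZVP//B3LYP-D3(BJ)/def2-SVP in the gas phase, energies are told in electronic energy and a barrier is measured from the reactant at its lowest located minimum, save where something else is named. The step faces a barrier that comes to 29.1 kcal/mol above the reactant at its lowest located minimum, in electronic energy at ωB97M-V/def2-TZVP//B3LYP-D3(BJ)/def2-SVP in the gas phase.

What becomes of that figure when the geometries stay as they are and only the energy method changes? With the saddle point and the minima on both sides kept as optimised at B3LYP-D3(BJ)/def2-SVP, the barrier in electronic energy above the reactant at its lowest located minimum in the gas phase comes to 23.0 kcal/mol at B3LYP-D3(BJ)/def2-SVP, 25.7 kcal/mol at M06-2X/6-31G(d), 28.5 kcal/mol at ωB97X-D/6-311+G(d,p), 29.8 kcal/mol at ωB97X-D/def2-TZVP and 29.1 kcal/mol at ωB97M-V/def2-TZVP.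

How far does each method stand from the one that made the geometries? Three of the other levels can be set against it one at a time. For one of them, with B3LYP-D3(BJ)/def2-SVP as the reference, M06-2X/6-31G(d)//B3LYP-D3(BJ)/def2-SVP gives a barrier, counted from the reactant at its lowest located minimum, that is 2.7 kcal/mol higher, in electronic energy in the gas phase. For a second, with B3LYP-D3(BJ)/def2-SVP as the reference, ωB97X-D/6-311+G(d,p)//B3LYP-D3(BJ)/def2-SVP gives a barrier, counted from the reactant at its lowest located minimum, that is 5.5 kcal/mol higher, in electronic energy in the gas phase. For a third, with B3LYP-D3(BJ)/def2-SVP as the reference, ωB97X-D/def2-TZVP//B3LYP-D3(BJ)/def2-SVP gives a barrier, counted from the reactant at its lowest located minimum, that is 6.8 kcal/mol higher, in electronic energy in the gas phase.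

What does a continuum around the molecule do to the barrier? The calculation tried two solvents with two models each. For one solvent, at B3LYP-D3(BJ)/def2-SVP, in electronic energy, a conductor-like polarizable continuum model of acetonitrile in place of the gas phase moves the barrier, counted from the reactant at its lowest located minimum, by 0.2 kcal/mol: the two values count as about the same. With the other model for that solvent, at B3LYP-D3(BJ)/def2-SVP, in electronic energy, the SMD (solvation model based on density) continuum model of acetonitrile in place of the gas phase moves the barrier, counted from the reactant at its lowest located minimum, by 0.1 kcal/mol: the two values count as about the same. For the other solvent, at B3LYP-D3(BJ)/def2-SVP, in electronic energy, a conductor-like polarizable continuum model of toluene in place of the gas phase moves the barrier, counted from the reactant at its lowest located minimum, by 0.0 kcal/mol: the two values count as about the same. With that solvent's other model, at B3LYP-D3(BJ)/def2-SVP, in electronic energy, the SMD (solvation model based on density) continuum model of toluene in place of the gas phase moves the barrier, counted from the reactant at its lowest located minimum, by 0.0 kcal/mol: the two values count as about the same.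

Where, then, does the step lead, now that the vinyl end is bonded to C4 and the sulfur has parted from C6?

The calculation reports a reaction energy of -6.6 kcal/mol between the minima at the two ends of the path, in electronic energy at B3LYP-D3(BJ)/def2-SVP in the gas phase.

The step closes with a reaction energy of -4.1 kcal/mol between the minima at the two ends of the path, in electronic energy at ωB97M-V/def2-TZVP//B3LYP-D3(BJ)/def2-SVP in the gas phase.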